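Both reactants are built around a central carbon that has a double bond to oxygen on one side and a double bond to carbon on the other. In `CCC=[C:9]=[O:1]` that central carbon is C9, its oxygen is O1, and an ethyl group stands on the neighbouring carbon. In `CC(C)(C)[CH:6]=[C:2]=O` the central carbon is C2, and its neighbour C6 bears a tert-butyl group and one hydrogen. The drawn product `CC/C=[C:9]1\[O:1][C:2](=O)[C@H:6]1C(C)(C)C` shows what has to change. C6-C9 is a new bond and C2-O1 is a new bond, and these two close a four-membered ring of C9, O1, C2 and C6. C6-C2 drops to a single bond, and C9-O1 drops to a single bond. The carbon with the ethyl group remains double-bonded to C9, now outside the ring. C2 retains its own oxygen as a carbonyl group, and the tert-butyl group remains on C6.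

The step drawn here, read from left to right, is a [2+2] cycloaddition of two ketenes to a 4-alkylidene beta-lactone (the diketene type).

The saddle point and the minima on both sides were optimised at B3LYP-D3(BJ)/def2-SVP, and every other level discussed here is a single point on those geometries. The drawn structures settle which bonds change; they leave the energies open. How high is the barrier at each level? How far, and in which direction, does each single point stand from the level of the geometry? What reaction energy does each level give? The discussion covers this one saddle point and the five levels named for it, and it ranks none of them.

Throughout, energies are given in electronic energy at B3LYP-D3(BJ)/def2-SVP in the gas phase, unless something else is named, and a barrier is counted from the separated molecules. The shifts come before the barriers themselves. Beginning with a change of basis set alone, going from B3LYP-D3(BJ)/def2-SVP to B3LYP-D3(BJ)/def2-TZVP//B3LYP-D3(BJ)/def2-SVP, in electronic energy in the gas phase, raises the barrier, counted from the separated molecules, by 2.1 kcal/mol. With a second functional, going from B3LYP-D3(BJ)/def2-SVP to ωB97M-V/def2-TZVP//B3LYP-D3(BJ)/def2-SVP, in electronic energy in the gas phase, raises the barrier, counted from the separated molecules, by 1.4 kcal/mol. With a third, going from B3LYP-D3(BJ)/def2-SVP to ωB97X-D/def2-TZVP//B3LYP-D3(BJ)/def2-SVP, in electronic energy in the gas phase, raises the barrier, counted from the separated molecules, by 2.4 kcal/mol.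

Now the barriers, in the same order of levels. The level of the geometry itself carries a barrier of 17.8 kcal/mol in electronic energy above the separated molecules at B3LYP-D3(BJ)/def2-SVP in the gas phase. The first single point has a barrier of 19.8 kcal/mol in electronic energy above the separated molecules at B3LYP-D3(BJ)/def2-TZVP//B3LYP-D3(BJ)/def2-SVP in the gas phase. For the second, the calculation finds a barrier of 19.2 kcal/mol in electronic energy above the separated molecules at ωB97M-V/def2-TZVP//B3LYP-D3(BJ)/def2-SVP in the gas phase. One further single point belongs to the series, and it carries a barrier of 18.8 kcal/mol in electronic energy above the separated molecules at ωB97X-D/def2-SVP//B3LYP-D3(BJ)/def2-SVP in the gas phase. The series closes with a barrier of 20.1 kcal/mol in electronic energy above the separated molecules at ωB97X-D/def2-TZVP//B3LYP-D3(BJ)/def2-SVP in the gas phase.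

There remains the other end of the step, the product with its four-membered ring. What separates the two sides in energy at each level? The level of the geometry carries a reaction energy of -33.3 kcal/mol in electronic energy between the separate, relaxed molecules of the two sides at B3LYP-D3(BJ)/def2-SVP in the gas phase. The first single point has a reaction energy of -26.2 kcal/mol in electronic energy between the separate, relaxed molecules of the two sides at B3LYP-D3(BJ)/def2-TZVP//B3LYP-D3(BJ)/def2-SVP in the gas phase. For the second, the computed value is a reaction energy of -33.4 kcal/mol in electronic energy between the separate, relaxed molecules of the two sides at ωB97M-V/def2-TZVP//B3LYP-D3(BJ)/def2-SVP in the gas phase. The further single point carries a reaction energy of -38.9 kcal/mol in electronic energy between the separate, relaxed molecules of the two sides at ωB97X-D/def2-SVP//B3LYP-D3(BJ)/def2-SVP in the gas phase. The series closes with a reaction energy of -32.3 kcal/mol in electronic energy between the separate, relaxed molecules of the two sides at ωB97X-D/def2-TZVP//B3LYP-D3(BJ)/def2-SVP in the gas phase.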